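Which bonds have to be made and broken in `O=[C:1]=[CH:7]F.C1[CH:5]=[CH:2]1>>O=[C:1]1[C@H:7](F)[C@H:2]2C[C@@H:5]12`?

As drawn, from left to right, this step is a [2+2] cycloaddition of a ketene with an alkene to a cyclobutanone.

C7-C2 and C1-C5 are the two bonds that form, and no bond breaks. C7-C1, the carbon-carbon double bond of the ketene, drops to a single bond, and C5-C2, the double bond of the cyclopropene, drops to a single bond too.

What does each molecule bring to those atoms? `O=[C:1]=[CH:7]F` is a ketene: C1 carries a doubly bonded oxygen, and C7 carries fluorine and hydrogen. `[CH:2]1=[CH:5]C1` is cyclopropene: C5 and C2 each carry one hydrogen, and a methylene carbon bridges them in a three-membered ring.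

What is new in the product? `O=[C:1]1[C@H:7](F)[C@H:2]2C[C@@H:5]12` has a four-membered ring of C1, C7, C2 and C5, sharing C5-C2 with the three-membered ring, with C1 as its carbonyl carbon and C7, C2 and C5 drawn as stereocentres.

On geometries from B3LYP-D3(BJ)/def2-SVP throughout: electronic energies in the gas phase, with barriers from the separated molecules.

This step's barrier is 9.2 kcal/mol at B3LYP/def2-SVP and 4.7 kcal/mol at B3LYP-D3(BJ)/def2-SVP: it moves by -4.5 kcal/mol. Eight of ten of the 76 steps of its class computed alike show a move between -7.0 kcal/mol and -5.2 kcal/mol, with a median of -6.1 kcal/mol: this step lies over the upper end of that span. What to allow for on a next step of this class computed alike: 0.9 kcal/mol around the barrier at B3LYP/def2-SVP with the class's median added, as in eight of ten or more of these steps. Two distances for this step: 4.5 kcal/mol between its barriers at B3LYP/def2-SVP and at B3LYP-D3(BJ)/def2-SVP as they stand, 1.6 kcal/mol once the median is added (3.1 kcal/mol): the latter is outside the allowance. This step is itself among the 76 steps counted.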